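Which bonds have to be made in `Br[C:3](=[CH2:1])[CH:7]=[O:8].CO[C:4]1=[CH:9]CCCC1>>CO[C@:4]12CCCC[C@H:9]1[CH2:1][C:3](Br)=[CH:7][O:8]2`? Two: C1-C9 forms and O8-C4 forms. Reading on from the drawing, C1-C3, C7-O8 and C9-C4 each drop to a single bond, while C3-C7 rises to a double bond. In the product, O8, C7, C3, C1, C9 and C4 make up a new ring of six atoms.

As drawn, from left to right, this step is a hetero-Diels-Alder reaction of a heterodiene with an alkene. The group on the reacting carbon of the ring sits under the diene's two inner atoms, and the ring that holds the reacting double bond points away from them.

A sceptic asks next what stands behind any barrier for this step. The saddle point and the minima on both sides were optimised at B3LYP-D3(BJ)/def2-SVP, and each other level is a single point on those same structures. At the saddle point the reacting atoms form a ring of six atoms. Two questions stay open. How high is the barrier on these structures, and how far does the number differ from one level to the next?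

One convention comes before any energy: unless the sentence names something else, read every energy as electronic energy at B3LYP-D3(BJ)/def2-SVP in the gas phase and every barrier as measured from the separated molecules.

The calculation starts from a barrier of 7.7 kcal/mol above the separated molecules, in electronic energy at B3LYP-D3(BJ)/def2-SVP in the gas phase. What comes out with the other basis set? The answer is a barrier of 12.1 kcal/mol above the separated molecules, in electronic energy at B3LYP-D3(BJ)/def2-TZVP//B3LYP-D3(BJ)/def2-SVP in the gas phase. And a different functional with the first basis set? That calculation yields a barrier of 5.5 kcal/mol above the separated molecules, in electronic energy at PBE0-D3(BJ)/def2-SVP//B3LYP-D3(BJ)/def2-SVP in the gas phase. A third functional, again with that basis set, brings a barrier of 9.8 kcal/mol above the separated molecules, in electronic energy at ωB97X-D/def2-SVP//B3LYP-D3(BJ)/def2-SVP in the gas phase. The fourth functional comes with the other basis set, and its result is a barrier of 14.8 kcal/mol above the separated molecules, in electronic energy at ωB97M-V/def2-TZVP//B3LYP-D3(BJ)/def2-SVP in the gas phase.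

Now the other end of the path: what does the whole step come to, product against reactants? The starting figure is a reaction energy of -37.3 kcal/mol between the separate, relaxed molecules of the two sides, in electronic energy at B3LYP-D3(BJ)/def2-SVP in the gas phase. The other basis set brings a reaction energy of -28.9 kcal/mol between the separate, relaxed molecules of the two sides, in electronic energy at B3LYP-D3(BJ)/def2-TZVP//B3LYP-D3(BJ)/def2-SVP in the gas phase. The second functional returns a reaction energy of -45.6 kcal/mol between the separate, relaxed molecules of the two sides, in electronic energy at PBE0-D3(BJ)/def2-SVP//B3LYP-D3(BJ)/def2-SVP in the gas phase. The third stands at a reaction energy of -43.1 kcal/mol between the separate, relaxed molecules of the two sides, in electronic energy at ωB97X-D/def2-SVP//B3LYP-D3(BJ)/def2-SVP in the gas phase. The fourth closes the series with a reaction energy of -37.8 kcal/mol between the separate, relaxed molecules of the two sides, in electronic energy at ωB97M-V/def2-TZVP//B3LYP-D3(BJ)/def2-SVP in the gas phase.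

What separates each barrier from the one at the geometry's own level? Taking the levels in the same order, set against B3LYP-D3(BJ)/def2-SVP, B3LYP-D3(BJ)/def2-TZVP//B3LYP-D3(BJ)/def2-SVP raises the barrier, counted from the separated molecules, by 4.4 kcal/mol; both barriers are in electronic energy in the gas phase. The next comparison is this: set against B3LYP-D3(BJ)/def2-SVP, PBE0-D3(BJ)/def2-SVP//B3LYP-D3(BJ)/def2-SVP lowers the barrier, counted from the separated molecules, by 2.2 kcal/mol; both barriers are in electronic energy in the gas phase. With the third functional, set against B3LYP-D3(BJ)/def2-SVP, ωB97X-D/def2-SVP//B3LYP-D3(BJ)/def2-SVP raises the barrier, counted from the separated molecules, by 2.1 kcal/mol; both barriers are in electronic energy in the gas phase. With the fourth, set against B3LYP-D3(BJ)/def2-SVP, ωB97M-V/def2-TZVP//B3LYP-D3(BJ)/def2-SVP raises the barrier, counted from the separated molecules, by 7.1 kcal/mol; both barriers are in electronic energy in the gas phase.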